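In `[CH3:8][OH:6].c1coc([C:4](C2CC2)=[O:1])n1>>[CH2:8]=[O:6].c1coc([C@H:4](C2CC2)[OH:1])n1`, you have two bonds to make, H8-C4 and H6-O1, and two to break, H8-C8 and O6-H6. What does that mean for the atoms? H8 passes from C8 to C4, and H6 passes from O6 to O1. What else changes in the drawing? C8-O6 rises to a double bond, and C4-O1 drops to a single bond. C4 carries a three-membered carbon ring and a five-membered ring with one oxygen and one nitrogen in it. The step drawn here, read from left to right, is an uncatalysed transfer of two hydrogens from an alcohol to a carbonyl group.

Now to the calculation. The saddle point and the minima on both sides were optimised at B3LYP-D3(BJ)/def2-SVP, and each further level you will meet today is a single point on those geometries. So you have two questions to carry through the levels. How high is the saddle point above the two separate molecules? And how far apart do the two sides of the step lie?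

Here the level is B3LYP-D3(BJ)/def2-SVP in the gas phase, energies are told in electronic energy and a barrier is measured from the separated molecules, save where something else is named. Start at the geometry's own level, where the calculation finds a barrier that comes to 25.6 kcal/mol above the separated molecules, in electronic energy at B3LYP-D3(BJ)/def2-SVP in the gas phase. For the two sides, you get a reaction energy of 11.1 kcal/mol between the separate, relaxed molecules of the two sides, in electronic energy at B3LYP-D3(BJ)/def2-SVP in the gas phase.

Which level do you take next? Take the one that keeps the basis set and changes the functional, PBE0-D3(BJ)/def2-SVP. Its single point yields a barrier that comes to 23.4 kcal/mol above the separated molecules, in electronic energy at PBE0-D3(BJ)/def2-SVP//B3LYP-D3(BJ)/def2-SVP in the gas phase. Between the two sides stands a reaction energy of 10.9 kcal/mol between the separate, relaxed molecules of the two sides, in electronic energy at PBE0-D3(BJ)/def2-SVP//B3LYP-D3(BJ)/def2-SVP in the gas phase. How does that barrier compare with where you started? From B3LYP-D3(BJ)/def2-SVP to PBE0-D3(BJ)/def2-SVP//B3LYP-D3(BJ)/def2-SVP the barrier, counted from the separated molecules, falls by 2.2 kcal/mol; both barriers are in electronic energy in the gas phase.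

Now change both the functional and the basis set. What comes out of M06-2X/6-31G(d)? Here you read a barrier that comes to 32.5 kcal/mol above the separated molecules, in electronic energy at M06-2X/6-31G(d)//B3LYP-D3(BJ)/def2-SVP in the gas phase, and for the two sides a reaction energy of 11.2 kcal/mol between the separate, relaxed molecules of the two sides, in electronic energy at M06-2X/6-31G(d)//B3LYP-D3(BJ)/def2-SVP in the gas phase. Against the starting level, from B3LYP-D3(BJ)/def2-SVP to M06-2X/6-31G(d)//B3LYP-D3(BJ)/def2-SVP the barrier, counted from the separated molecules, rises by 6.9 kcal/mol; both barriers are in electronic energy in the gas phase.

One level remains, again on those geometries. The saddle point now stands at a barrier that comes to 33.8 kcal/mol above the separated molecules, in electronic energy at ωB97X-D/6-311+G(d,p)//B3LYP-D3(BJ)/def2-SVP in the gas phase. The two sides are separated by a reaction energy of 10.2 kcal/mol between the separate, relaxed molecules of the two sides, in electronic energy at ωB97X-D/6-311+G(d,p)//B3LYP-D3(BJ)/def2-SVP in the gas phase. And the shift for this last level? From B3LYP-D3(BJ)/def2-SVP to ωB97X-D/6-311+G(d,p)//B3LYP-D3(BJ)/def2-SVP the barrier, counted from the separated molecules, rises by 8.2 kcal/mol; both barriers are in electronic energy in the gas phase.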